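In the step `CC(=O)[C:2]#[N+:6][O-:5].c1cncc([C:9]#[CH:4])c1>>CC(=O)[c:2]1[n:6][o:5][cH:4][c:9]1-c1cccnc1`, two bonds have to be made, C2-C9 and O5-C4, and none has to be broken outright. As drawn, from left to right, this step is a 1,3-dipolar cycloaddition of a nitrile oxide to an alkyne.

The nitrile oxide is `CC(=O)[C:2]#[N+:6][O-:5]`, built on a chain of three atoms: C2 is triple-bonded to N6, which carries a formal positive charge, and N6 is single-bonded to O5, which carries a formal negative charge. On its other side, C2 bears an acetyl group, attached through the carbonyl carbon. The alkyne is `[CH:4]#[C:9]c1cccnc1`, a pyridine with an ethynyl group on a ring carbon that is separated from the ring nitrogen by one further ring carbon. Of the two alkyne carbons, C9 is the one bonded to the pyridine ring, and C4 is the terminal one, bearing a hydrogen.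

As drawn, the two molecules pair in one definite orientation: C2 joins the ring-bearing carbon C9, and O5 joins the terminal carbon C4. In the same step, the C2-N6 triple bond drops to a double bond, and the C9-C4 triple bond drops to a double bond. N6-O5 is drawn as a single bond on both sides of the arrow. The product, `CC(=O)[c:2]1[n:6][o:5][cH:4][c:9]1-c1cccnc1`, is an isoxazole: its new five-membered ring carries no formal charges, with the acetyl group on C2, the pyridine ring on C9 and the hydrogen on C4.

Gas phase, electronic energies, barriers from the separated molecules; the geometries come from B3LYP-D3(BJ)/def2-SVP. This step's barrier is 10.6 kcal/mol at B3LYP-D3(BJ)/def2-SVP and 13.3 kcal/mol at B3LYP-D3(BJ)/def2-TZVP: it moves by +2.7 kcal/mol. Its class, 111 steps computed alike, has a median of +2.8 kcal/mol for that change, with eight of ten from +2.2 kcal/mol to +3.8 kcal/mol: this step lies inside that span. For a next step of this class computed alike: add the class's median to the barrier at B3LYP-D3(BJ)/def2-SVP and allow for 1.0 kcal/mol: in eight of ten or more of these steps the sum lay that near the barrier at B3LYP-D3(BJ)/def2-TZVP. On this step itself 10.6 kcal/mol with the median added gives 13.4 kcal/mol, 0.1 kcal/mol from the 13.3 kcal/mol at B3LYP-D3(BJ)/def2-TZVP: within that allowance; without the median added the miss is 2.7 kcal/mol; this step is one of the 111 steps counted.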